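`O=[C:1]=[CH:5]F.C1CC([CH:9]=[O:6])C1>>O=[C:1]1[C@H:5](F)[C@H:9](C2CCC2)[O:6]1`

`C[CH:5]=[C:1]=O.C1CC([CH:9]=[O:6])C1>>C[C@@H:5]1[C:1](=O)[O:6][C@@H:9]1C1CCC1`

The two reactions shown share their class: either one, taken from left to right as drawn, is a [2+2] cycloaddition of a ketene with a carbonyl compound to a beta-lactone.

One group is changed between the two drawings: the fluoro member has a fluorine atom on C5, and the methyl member has a methyl group there. The left-hand side of each reaction holds two molecules, a ketene and an aldehyde. In the ketene, C1 is doubly bonded to an oxygen atom and to C5, and C5 also bears a hydrogen atom and the changed group. In the aldehyde, C9 is doubly bonded to O6 and also bears a hydrogen atom and a cyclobutyl ring. The right-hand side of each reaction holds one molecule, a beta-lactone with a four-membered ring. That ring runs from C1 through C5 and C9 to O6 and back to C1, and C1 carries its carbonyl oxygen outside the ring. In both members, C5-C9 forms as a new bond and C1-O6 forms as a new bond. C5-C1 drops to a single bond, and C9-O6 drops to a single bond. The changed group stands directly on C5 on both sides, so it is on an atom whose bonds change; in the product, C5 lies in the ring between C1 and C9.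

The structures of reactants and products were optimised once, in the gas phase, and both media use them; only the medium changes; the reaction energies stay electronic and at B3LYP-D3(BJ)/def2-SVP; both reaction energies are defined alike: the difference between the separate, relaxed molecules of the two sides, with the left-hand side subtracted; a difference of 1.0 kcal/mol or less is too close to call; above that, the lower reaction energy is the more negative or less positive one. In the gas phase, -46.4 kcal/mol is computed as the reaction energy of the fluoro member, -34.6 kcal/mol as that of the methyl member, so that the fluoro member lies 11.8 kcal/mol lower. The fluoro member's reaction energy in a conductor-like polarizable continuum model of acetonitrile amounts to -46.3 kcal/mol, the methyl member's to -34.7 kcal/mol, so that the fluoro member lies 11.6 kcal/mol lower. On paper, the methyl member's reaction forwards and the fluoro member's backwards add up to an exchange, whose energy is the methyl member's reaction energy less the fluoro member's. The fluoro member's reaction energy shifts by +0.1 kcal/mol between the gas phase and the conductor-like model of acetonitrile; the methyl member's shifts by -0.1 kcal/mol; the difference was +11.8 kcal/mol and becomes +11.6 kcal/mol: a change of 0.2 kcal/mol. For 461 pairs from 357 reactions of the class, 0.3 kcal/mol is the median size of a difference's change, 0.5 kcal/mol that of a reaction energy's shift; in eight pairs out of ten the change is 0.8 kcal/mol or less; 393 pairs can be ranked in the gas phase, and in the conductor-like model of acetonitrile the ranking is unchanged in 383, reversed in none and lost, as too close, in 10; this pair is part of that count. Looking ahead to the next pair of this class, the difference in the gas phase serves as the estimate in the conductor-like model of acetonitrile, to within 0.8 kcal/mol eight times out of ten; the lower member stays the lower in 383 of 393 pairs that can be ranked; for a single reaction energy the median shift is 0.5 kcal/mol, above the difference's 0.3 kcal/mol yet under two times that; agreement between the two settings is counted; the accuracy of the continuum model is a separate matter. This pair's own difference changes by 0.2 kcal/mol between the two settings, within the rule's 0.8 kcal/mol; the fluoro member stays the lower member, in the gas phase and in the conductor-like model of acetonitrile.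

How often such an estimate holds was counted on some computed cases of the class; for further cases it may hold less often.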